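`C1C[O:9][CH2:8]CO1`

The atoms at which the bonds change make a ring of three: the carbon C8 and its two hydrogens, H8a and H8b. In the reactant `C1C[O:9][CH2:8]CO1` this carbon is a methylene group of a six-membered ring that holds two oxygens, and its ring neighbour on one side is O9. The whole change is written `C1C[O:9][CH2:8]CO1>>C1C[O+:9]=[C-:8]CO1.[H][H]`.

What has to happen can be read from the drawn structures. C8-H8a breaks, C8-H8b breaks, and H8a-H8b forms, so both hydrogens leave the same carbon and depart as `[H][H]`. What stays is `C1C[O+:9]=[C-:8]CO1`, in which C8 carries no hydrogen at all; it is drawn with a negative formal charge, and O9 with a positive one. C8-O9 rises to a double bond in this drawing.

Several things are open. Does the molecule pass through a resting place on the way, or is there a single passage? Where on the path does the top lie? How high is it? And where do the three atoms of the small ring stand at the top and at the end?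

The shape of the path comes up at once, and the calculation gives a plain answer: the path runs in one stage.

Two conventions are needed from here on. For the bonds, by bond order is meant the Wiberg bond order in the IAO basis. For the heights, energies are given in electronic energy at B3LYP-D3(BJ)/def2-SVP in the gas phase, unless something else is named, and a barrier is counted from the minimum at the reactant end of the path.

Where is the top? According to the calculation, the transition state lies at 47% of the stretch of the path in which the bonds change. In addition, judged by how far the bond changes have come, the transition state is central.

What does the ring of three atoms look like there? The things to watch are the distance between the two hydrogens and the two distances from C8 to them. The calculation finds that at 47% of the stretch of the path in which the bonds change the electronic energy at B3LYP-D3(BJ)/def2-SVP in the gas phase is 88.4 kcal/mol above the minimum at the reactant end of the path, with H8a-H8b at 0.90 Å (bond order 0.50), C8-H8a at 1.35 Å (0.45), C8-H8b at 1.89 Å (0.38).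

How do the bond to H8a and the bond between the hydrogens compare at this place? The calculation finds that C8-H8a and H8a-H8b are about equally far along at the transition state.

How high is the passage? For the climb from the dioxane ring the calculation gives an 88.4 kcal/mol barrier in electronic energy above the minimum at the reactant end of the path at B3LYP-D3(BJ)/def2-SVP in the gas phase. A second treatment of the energy on the same geometries gives a 91.5 kcal/mol barrier in electronic energy above the minimum at the reactant end of the path at ωB97M-V/def2-TZVP//B3LYP-D3(BJ)/def2-SVP in the gas phase.

Where along the stretch does each bond pass the middle of its own change? For the bond that forms, H8a-H8b reaches half of its change at 46% of the stretch of the path in which the bonds change. For the two bonds that break, C8-H8a reaches half of its change at 45% of that stretch, and C8-H8b reaches half of its change at 40% of that stretch.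

What remains is the product end. There the points of interest are the hydrogen molecule, its distance from the carbon it came from, and the energy of the pair it makes with the remaining ring. The calculation finds that at 98% of the stretch of the path in which the bonds change the electronic energy at B3LYP-D3(BJ)/def2-SVP in the gas phase is 81.2 kcal/mol above the minimum at the reactant end of the path, with H8a-H8b at 0.79 Å (bond order 0.92), C8-H8a at 2.02 Å (0.07), C8-H8b at 2.59 Å (0.05).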